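How far does the barrier of the step below differ from level to level of theory, when all levels share one set of geometries?

In `c1ccc([C:3]#[N+:9][S-:7])cc1.Cl[C:4]#[CH:2]>>Cl[c:4]1[s:7][n:9][c:3](-c2ccccc2)[cH:2]1`, a phenyl group sits on C3 of the one reactant. C3 is triply bonded to N9, and N9 carries S7; N9 bears the formal positive charge and S7 the formal negative charge. In the other reactant a chlorine atom sits on C4 and a hydrogen atom on C2, and these two carbons share a triple bond. The reacting ends of the one reactant are thus C3, next to the phenyl group, and S7, with N9 between them. Two bonds form in the drawing: C3-C2 and S7-C4. The product is a ring of five atoms, S7, N9, C3, C2 and C4, with the phenyl group on C3, the chlorine on C4 and the hydrogen on C2.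

The step drawn here, read from left to right, is a 1,3-dipolar cycloaddition of a nitrile sulfide to an alkyne.

The saddle point and the minima on both sides were optimised at B3LYP-D3(BJ)/def2-SVP, and every other level is a single point on those geometries. Which way does each of the other levels shift the barrier, and by how much? What are the barriers themselves, and what is the reaction energy at each level?

Unless something else is named, barriers are counted from the separated molecules and given in electronic energy, in the gas phase, at B3LYP-D3(BJ)/def2-SVP.

Two of the other levels keep the functional of the geometry and change the basis set. Set against B3LYP-D3(BJ)/def2-SVP, B3LYP-D3(BJ)/6-31G(d)//B3LYP-D3(BJ)/def2-SVP moves the barrier, counted from the separated molecules, by 0.2 kcal/mol: the two values count as about the same; both barriers are in electronic energy in the gas phase. Set against B3LYP-D3(BJ)/def2-SVP, B3LYP-D3(BJ)/def2-TZVP//B3LYP-D3(BJ)/def2-SVP raises the barrier, counted from the separated molecules, by 1.9 kcal/mol; both barriers are in electronic energy in the gas phase.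

The next level keeps that last basis set and changes the functional. Set against B3LYP-D3(BJ)/def2-SVP, PBE0-D3(BJ)/def2-TZVP//B3LYP-D3(BJ)/def2-SVP raises the barrier, counted from the separated molecules, by 1.2 kcal/mol; both barriers are in electronic energy in the gas phase. One further functional comes on the same basis set. Set against B3LYP-D3(BJ)/def2-SVP, ωB97M-V/def2-TZVP//B3LYP-D3(BJ)/def2-SVP raises the barrier, counted from the separated molecules, by 3.7 kcal/mol; both barriers are in electronic energy in the gas phase. The last level differs from the geometry's own in both functional and basis set. Set against B3LYP-D3(BJ)/def2-SVP, ωB97X-D/6-311+G(d,p)//B3LYP-D3(BJ)/def2-SVP raises the barrier, counted from the separated molecules, by 5.1 kcal/mol; both barriers are in electronic energy in the gas phase.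

Now the barriers themselves, in the same order. Level after level on the same structures (the saddle point and the minima on both sides, from B3LYP-D3(BJ)/def2-SVP), the barrier in electronic energy above the separated molecules in the gas phase reads 8.6 kcal/mol at B3LYP-D3(BJ)/def2-SVP, 8.4 kcal/mol at B3LYP-D3(BJ)/6-31G(d), 10.5 kcal/mol at B3LYP-D3(BJ)/def2-TZVP, 9.8 kcal/mol at PBE0-D3(BJ)/def2-TZVP, 12.3 kcal/mol at ωB97M-V/def2-TZVP and 13.7 kcal/mol at ωB97X-D/6-311+G(d,p).

The reaction energies remain, again in that order of levels. The calculation arrives at a reaction energy of -83.9 kcal/mol at B3LYP-D3(BJ)/def2-SVP in the gas phase, in electronic energy, between the separate, relaxed molecules of the two sides. Next comes a reaction energy of -85.6 kcal/mol at B3LYP-D3(BJ)/6-31G(d)//B3LYP-D3(BJ)/def2-SVP in the gas phase, in electronic energy, between the separate, relaxed molecules of the two sides. The third entry is a reaction energy of -81.6 kcal/mol at B3LYP-D3(BJ)/def2-TZVP//B3LYP-D3(BJ)/def2-SVP in the gas phase, in electronic energy, between the separate, relaxed molecules of the two sides. With the change of functional there is a reaction energy of -93.3 kcal/mol at PBE0-D3(BJ)/def2-TZVP//B3LYP-D3(BJ)/def2-SVP in the gas phase, in electronic energy, between the separate, relaxed molecules of the two sides. The further functional brings a reaction energy of -90.4 kcal/mol at ωB97M-V/def2-TZVP//B3LYP-D3(BJ)/def2-SVP in the gas phase, in electronic energy, between the separate, relaxed molecules of the two sides. The last entry is a reaction energy of -86.7 kcal/mol at ωB97X-D/6-311+G(d,p)//B3LYP-D3(BJ)/def2-SVP in the gas phase, in electronic energy, between the separate, relaxed molecules of the two sides.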